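The groups on and next to the reacting atoms can be read from the step as drawn: `C[C:3]1=[CH:8][CH2:6][C:11](c2ccc(C#N)cc2)=[CH:4][CH2:5]1>>C[c:3]1[cH:8][cH:6][c:11](-c2ccc(C#N)cc2)[cH:4][cH:5]1.[H][H]`. The step drawn here, read from left to right, is a loss of dihydrogen from a cyclohexa-1,4-diene to an arene. The reactant is a six-membered carbocycle whose ring atoms run C3, C8, C6, C11, C4, C5. C3 carries a methyl group and is doubly bonded to C8, which bears one hydrogen. C11 carries a phenyl ring and is doubly bonded to C4, which also bears one hydrogen. That phenyl ring has a cyano group at the position para to its link with C11. The two methylene carbons of the six-membered ring, C6 and C5, stand para to each other, and these are the carbons whose bonds to hydrogen break. C6 lies between C8 and C11, and so sits next to the carbon with the phenyl ring; C5 lies between C3 and C4, and so sits next to the carbon with the methyl group. The named hydrogens are H6 on C6 and H5 on C5. The bonds H6-C6 and C5-H5 break, and the new bond H6-H5 forms. In the carbon ring, C6-C8, C6-C11, C3-C5 and C5-C4, drawn single in the reactant, gain double-bond character. C8-C3 and C4-C11, drawn double in the reactant, stand as bonds of a benzene ring in the product, a biaryl whose two benzene rings are joined through C11. Every barrier here is an electronic energy at B3LYP-D3(BJ)/def2-SVP; every barrier is taken from the reactant at its lowest located minimum; the structures are the gas-phase ones throughout, and a solvent model is laid on them in single-point calculations. The barrier of this step is 46.4 kcal/mol in the gas phase, 46.2 kcal/mol in a conductor-like polarizable continuum model of toluene, and the shift is -0.2 kcal/mol. With 117 steps of this class counted, the median shift of the barrier is -0.2 kcal/mol; eight of ten lie between -0.3 kcal/mol and -0.1 kcal/mol; this step belongs to those counted and lies within that span. Should a further step of the class come up, take 0.2 kcal/mol off the value in the gas phase, and the result estimates that step's barrier in the conductor-like model of toluene; the margin that goes with the estimate is 0.1 kcal/mol, the farthest that the span runs from its median; the margin is on the shift alone, not on how true the continuum model is. Put to this step, the rule gives 46.4 kcal/mol less 0.2 kcal/mol, or 46.2 kcal/mol: to the tenth the barrier computed in the conductor-like model of toluene; the barrier in the gas phase, left as it is, lies 0.2 kcal/mol from the value computed in the conductor-like model of toluene.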